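Drawn in full, the step is `CO[C:6]1=[CH:7][CH:3]=[C:5](C)[CH2:2][S:1](=O)(=O)[CH2:8]1>>CO[C:6](/[CH:7]=[CH:3]\[C:5](C)=[CH2:2])=[CH2:8].O=[S:1]=O`. Before any energy comes in, what do the structures themselves settle? S1 carries two oxygens and sits in a ring of seven atoms, between the methylene carbons C2 and C8. Next to C2 stands C5, which bears a methyl group. Next to C8 stands C6, which bears a methoxy group. The two carbons bound to sulfur therefore have different neighbours. C2-S1 breaks, C8-S1 breaks, and the sulfur leaves with both its oxygens. In the carbon chain left behind, C2-C5 rises to a double bond, C3-C7 rises to a double bond and C6-C8 rises to a double bond, while C5-C3 drops to a single bond and C7-C6 drops to a single bond. As drawn, from left to right, this step is a cheletropic loss of sulfur dioxide from a 2,7-dihydrothiepine 1,1-dioxide to a hexa-1,3,5-triene whose middle double bond is cis along the chain.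

What has to be known before a barrier for this step can be quoted? Its level, to begin with. The saddle point and the minima on both sides were optimised at B3LYP-D3(BJ)/def2-SVP, and each further level is a single point on those geometries. That leaves three open questions. How high is the saddle point at each level? How far apart do the two sides lie at each level? And what separates each level from the geometry's own?

Unless something else is named, an energy here is an electronic energy at B3LYP-D3(BJ)/def2-SVP in the gas phase, and a barrier is counted from the reactant at its lowest located minimum. The geometry's own level gives a 19.4 kcal/mol barrier in electronic energy above the reactant at its lowest located minimum at B3LYP-D3(BJ)/def2-SVP in the gas phase. A sceptic changes the basis set next, and on those same geometries the calculation brings a 21.2 kcal/mol barrier in electronic energy above the reactant at its lowest located minimum at B3LYP-D3(BJ)/6-31G(d)//B3LYP-D3(BJ)/def2-SVP in the gas phase. A second functional, on the basis set of the geometry's own level, brings a 26.9 kcal/mol barrier in electronic energy above the reactant at its lowest located minimum at PBE0-D3(BJ)/def2-SVP//B3LYP-D3(BJ)/def2-SVP in the gas phase. That same functional with a further basis set brings a 32.2 kcal/mol barrier in electronic energy above the reactant at its lowest located minimum at PBE0-D3(BJ)/def2-TZVP//B3LYP-D3(BJ)/def2-SVP in the gas phase.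

Now the far end of the path, with sulfur dioxide and the triene apart. The geometry's own level gives a 20.7 kcal/mol reaction energy in electronic energy between the separate, relaxed molecules of the two sides at B3LYP-D3(BJ)/def2-SVP in the gas phase. The changed basis set brings a 23.5 kcal/mol reaction energy in electronic energy between the separate, relaxed molecules of the two sides at B3LYP-D3(BJ)/6-31G(d)//B3LYP-D3(BJ)/def2-SVP in the gas phase. The second functional brings a 32.0 kcal/mol reaction energy in electronic energy between the separate, relaxed molecules of the two sides at PBE0-D3(BJ)/def2-SVP//B3LYP-D3(BJ)/def2-SVP in the gas phase, and with the further basis set the calculation arrives at a 35.4 kcal/mol reaction energy in electronic energy between the separate, relaxed molecules of the two sides at PBE0-D3(BJ)/def2-TZVP//B3LYP-D3(BJ)/def2-SVP in the gas phase.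

What, then, separates each barrier from the one at the geometry's own level, taken in the same order? In electronic energy in the gas phase, the change from B3LYP-D3(BJ)/def2-SVP to B3LYP-D3(BJ)/6-31G(d)//B3LYP-D3(BJ)/def2-SVP raises the barrier, counted from the reactant at its lowest located minimum, by 1.8 kcal/mol. Next, in electronic energy in the gas phase, the change from B3LYP-D3(BJ)/def2-SVP to PBE0-D3(BJ)/def2-SVP//B3LYP-D3(BJ)/def2-SVP raises the barrier, counted from the reactant at its lowest located minimum, by 7.5 kcal/mol. And lastly, in electronic energy in the gas phase, the change from B3LYP-D3(BJ)/def2-SVP to PBE0-D3(BJ)/def2-TZVP//B3LYP-D3(BJ)/def2-SVP raises the barrier, counted from the reactant at its lowest located minimum, by 12.8 kcal/mol. Outside that comparison, ωB97M-V/def2-TZVP, which benchmarks usually find more accurate, gives this step a reaction energy of +26.8 kcal/mol on the same geometries. ωB97M-V/def2-TZVP also gives this step a barrier of 36.2 kcal/mol, though it may overshoot there.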